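Look at the drawing with me before we talk about any energy: `O=C1CC[N+:6](=[CH2:3])[N-:5]1.CC(=O)O[CH:9]=[CH2:7]>>CC(=O)O[C@@H:9]1[N:5]2C(=O)CC[N:6]2[CH2:3][CH2:7]1`. What do you see on and next to the reacting atoms? The first molecule is a five-membered ring with two neighbouring nitrogens and a carbonyl group. N5 carries the formal negative charge and sits directly on the carbonyl carbon. N6 carries the formal positive charge and holds the methylene carbon C3 outside the ring by a double bond. The second molecule is an alkene with one substituted end. C9 carries the acetoxy group through its oxygen, and C7 is the methylene end.

What has to happen? Two bonds form, C3-C7 and N5-C9. C3-N6 drops to a single bond, and C7-C9 drops to a single bond. A second five-membered ring closes onto the first, and the two rings share a nitrogen-nitrogen bond.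

The step drawn here, read from left to right, is a 1,3-dipolar cycloaddition of an azomethine imine to an alkene. The saddle point of this step has the exo shape.

Now you have two questions to keep open. How high is the barrier of this one saddle point? And does it stay one number when you change the method and keep the structures?

Here is the convention for what comes next: energies are given in electronic energy at ωB97M-V/def2-TZVP//B3LYP-D3(BJ)/def2-SVP in the gas phase and a barrier is counted from the separated molecules, unless something else is named. For this saddle point, the calculation finds a barrier that comes to 9.3 kcal/mol above the separated molecules, in electronic energy at ωB97M-V/def2-TZVP//B3LYP-D3(BJ)/def2-SVP in the gas phase.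

And the second question? Hold the structures fixed and change the method alone: one set of structures, the saddle point and the minima on both sides as optimised at B3LYP-D3(BJ)/def2-SVP, gives a barrier in electronic energy above the separated molecules in the gas phase of 3.9 kcal/mol at B3LYP-D3(BJ)/def2-SVP, 4.1 kcal/mol at B3LYP-D3(BJ)/6-31G(d), 10.1 kcal/mol at M06-2X/def2-TZVP, 5.8 kcal/mol at ωB97X-D/def2-SVP and 9.3 kcal/mol at ωB97M-V/def2-TZVP.

How does each alternative stand against the method that made the structures? You can go through them one at a time. Start with the first case: set against B3LYP-D3(BJ)/def2-SVP, B3LYP-D3(BJ)/6-31G(d)//B3LYP-D3(BJ)/def2-SVP moves the barrier, counted from the separated molecules, by 0.2 kcal/mol: the two values count as about the same; both barriers are in electronic energy in the gas phase. Take the second case: set against B3LYP-D3(BJ)/def2-SVP, M06-2X/def2-TZVP//B3LYP-D3(BJ)/def2-SVP raises the barrier, counted from the separated molecules, by 6.2 kcal/mol; both barriers are in electronic energy in the gas phase. Finally, the third case: set against B3LYP-D3(BJ)/def2-SVP, ωB97X-D/def2-SVP//B3LYP-D3(BJ)/def2-SVP raises the barrier, counted from the separated molecules, by 1.9 kcal/mol; both barriers are in electronic energy in the gas phase.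

Where does the step lead, once the new ring is closed? The calculation ends on a reaction energy of -37.4 kcal/mol between the minima at the two ends of the path, in electronic energy at ωB97M-V/def2-TZVP//B3LYP-D3(BJ)/def2-SVP in the gas phase. The step also shows a reaction energy of -32.0 kcal/mol between the minima at the two ends of the path, in electronic energy at B3LYP-D3(BJ)/def2-SVP in the gas phase.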